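In `c1(OC)cc(C)c(-c2cccc(c2)COc2ccc(cc2)S(=O)(C(C)(C)[C:7]([O-:4])=O)=O)c(c1)C.[CH2:1]([Br:3])C=C>>c1(cc(c(-c2cc(ccc2)COc2ccc(S(C([C:7](=O)[O:4][CH2:1]C=C)(C)C)(=O)=O)cc2)c(C)c1)C)OC.[Br-:3]`, O4 is an oxygen of a carboxylate, and its carbon C7 is bonded to a carbon that carries two methyl groups and a sulfonyl group. Beyond the sulfonyl group the substrate carries three benzene rings. On the other partner, C1 is a methylene that bears Br3 on one side and a carbon-carbon double bond on the other. The formal negative charge sits on O4 in the reactants and on the bromide in the products. Between the two sides, O4-C1 forms and C1-Br3 breaks. As drawn, the step is a halide displacement at carbon by a carboxylate.

How high is the barrier of this step, and what becomes of that number when the kind of energy changes, or the zero of the count?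

Gas-phase electronic energy is meant, counted from the separate molecules, where nothing else is named. OrbMol v2 (a neural network potential) gave both geometries and energies. In this setting the step has a barrier of 4.4 kcal/mol, in electronic energy, above the separate molecules. The barrier is that of one initial conformer.

The next kind of energy to consider is free energy. The treatment of low modes after Grimme places the entropy of each vibration between that of a harmonic oscillator and that of a free rotor, the softer vibrations nearer the rotor, while zero-point energy and enthalpy stay harmonic. So treated, the step has a barrier of 18.4 kcal/mol, in free energy (298 K, 1 atm, Grimme's treatment of low modes), above the separate molecules. On the scale of free energy, the barrier counted from the separate molecules stands 14.0 kcal/mol higher than in electronic energy.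

Where, then, does the count begin? The two partners offer a second zero, with the pair held together. The electronic barrier is 11.4 kcal/mol higher from the complex of both partners than from the separated molecules. On that count this step has a barrier of 15.8 kcal/mol, in electronic energy, above the two partners' complex. The counterpart in free energy is a barrier of 15.2 kcal/mol, in free energy, above the complex of the two partners. The potential was fitted to ωB97M-V with def2-TZVPD.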